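Reading `FC(F)(F)[C:1]([CH:3]=[CH2:9])=[O:7].C1C[CH:6]=[CH:5]1>>FC(F)(F)[C:1]1=[CH:3][CH2:9][C@@H:5]2CC[C@@H:6]2[O:7]1`, the new bonds to make are C9-C5 and O7-C6, and the second bond of each of three double bonds has to go.

As drawn, from left to right, this step is a hetero-Diels-Alder reaction of a heterodiene with an alkene.

The left side holds two molecules. The heterodiene is `[CH2:9]=[CH:3][C:1](=[O:7])C(F)(F)F`, a vinyl ketone: its reacting chain runs from the carbonyl oxygen O7 through the carbonyl carbon C1 and the vinyl carbon C3 to the methylene end C9. The alkene is `[CH:6]1=[CH:5]CC1`, cyclobutene, a four-membered ring whose double bond joins C5 and C6. The right side holds one molecule, `FC(F)(F)[C:1]1=[CH:3][CH2:9][C@@H:5]2CC[C@@H:6]2[O:7]1`, in which a new six-membered ring containing O7 shares the C5-C6 edge with the four-membered ring. Of the drawn bonds of the heterodiene, C1-O7 drops to a single bond, C9-C3 drops to a single bond, and C3-C1 rises to a double bond. On the alkene, C5-C6 drops to a single bond. The trifluoromethyl group sits on C1, which in the product carries O7 as well and is one end of the new double bond. C3 carries one hydrogen and C9 carries two. C5 and C6 carry one hydrogen each, and both are drawn as stereocentres in the product.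

The geometries, the harmonic frequencies and the energies all come from one level, B3LYP-D3(BJ)/def2-SVP in the gas phase; the class is one in which two molecules become one; both reaction energies are taken between the separate, relaxed molecules of the two sides, the reactant side's energy being taken off the product side's.

A correction of +5.4 kcal/mol leads from this step's reaction energy of -41.2 kcal/mol in electronic energy to -35.8 kcal/mol with zero-point energy.

Every vibration keeps some energy even at absolute zero, its zero-point energy; one molecule made from two has more vibrations than the two had together.

Taking every class together, over 22,029 computed steps in which two molecules become one, none larger than 28 non-hydrogen atoms, +4.5 kcal/mol is the median correction, and from +3.4 kcal/mol to +5.6 kcal/mol lie four in five; for a step whose class is not counted, that gives: electronic reaction energy plus 4.5 kcal/mol, margin 1.1 kcal/mol. That margin comes from the classes counted, most of them cycloadditions, and holds less often outside them.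

Among 174 counted steps of this class the median correction is +5.3 kcal/mol; +4.9 kcal/mol to +6.0 kcal/mol holds four in five; this step's own correction lies inside that range.

The reaction energy with zero-point energy of a further step of this class is estimated by its electronic reaction energy plus 5.3 kcal/mol, the margin being 0.7 kcal/mol (how far that range reaches from its median); the two margins come from how far the corrections scatter; the error of the level itself is in neither.

On this step the coarser rule gives -36.7 kcal/mol against -35.8 kcal/mol computed: 0.9 kcal/mol apart, inside the coarser rule's margin of 1.1 kcal/mol.

With the class known, -41.2 kcal/mol plus 5.3 kcal/mol comes to -35.9 kcal/mol, which leaves 0.1 kcal/mol to the computed -35.8 kcal/mol, inside the class's margin of 0.7 kcal/mol; on this step the class's rule is the closer of the two.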